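`[CH2:5]=[O+:9][O-:7].C[C:8]1=[CH:3]CCCC1=O>>C[C@@:8]12C(=O)CCC[C@@H:3]1[O:7][O:9][CH2:5]2`

`[CH2:5]=[O+:9][O-:7].O=C1CCC[CH:3]=[C:8]1Cl>>O=C1CCC[C@@H:3]2[O:7][O:9][CH2:5][C@:8]12Cl`

The two reactions shown share their class: either one, taken from left to right as drawn, is a 1,3-dipolar cycloaddition of a carbonyl oxide to an alkene.

Same in the methyl member and the chloro member: the carbonyl oxide on the left-hand side, with C5 doubly bonded to O9 and O9 singly bonded to O7; O9 carries the formal plus charge, O7 the formal minus. Its partner in each case is a six-membered ring ketone with a double bond between C8 and C3, and C8 is the ring carbon joined to the carbonyl carbon. The right-hand side is one neutral bicyclic molecule. Two bonds form, C5-C8 and O7-C3, closing a five-membered ring of C5, C8, C3, O7 and O9, fused to the six-membered ring along C8-C3. C5-O9 drops to a single bond, and C8-C3 drops to a single bond.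

Now the one change. The methyl member has a methyl group on C8, the chloro member a chloro group on C8. So the group sits directly on an atom whose bonds change, on both sides of the arrow. On the left-hand side C8 is an alkene carbon; its neighbours are the group, the carbonyl carbon and C3. On the right-hand side C8 is a ring-fusion carbon, bonded to the group, the carbonyl carbon, C3 and C5.

The four reaction energies are electronic energies, computed at B3LYP-D3(BJ)/def2-SVP; structures are not part of the comparison: reactants and products are the gas-phase ones in both media; reaction energies are ranked with their signs, the more negative being the lower, and not ranked at 1.0 kcal/mol or less apart; for both members the reaction energy is taken between the separate, relaxed molecules of the two sides, right-hand side less left-hand side.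

In the gas phase the methyl member shows a reaction energy of -61.8 kcal/mol, the chloro member one of -64.7 kcal/mol: a difference of 2.9 kcal/mol, and the chloro member lies lower.

Taken in a conductor-like polarizable continuum model of toluene, the reaction energy is -59.5 kcal/mol in the methyl member's case and -61.0 kcal/mol in the chloro member's; the chloro member's reaction energy is the lower of the two, by 1.5 kcal/mol.

The chloro member's reaction energy less the methyl member's equals the energy of an exchange on paper, in which the chloro member's reaction runs forwards and the methyl member's backwards.

The shifts from the gas phase to the conductor-like model of toluene are +2.3 kcal/mol (the methyl member) and +3.7 kcal/mol (the chloro member); the difference between the two changes by 1.4 kcal/mol, from -2.9 kcal/mol to -1.5 kcal/mol.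

Within the class (196 counted pairs from 175 reactions), 0.3 kcal/mol is the median size of a difference's change, 2.3 kcal/mol that of a reaction energy's shift; in eight pairs out of ten the change is 0.6 kcal/mol or less; of 136 pairs with a lower member in the gas phase, that member is still the lower in the conductor-like model of toluene in 130, the other one in none, and the call is too close in 6; this pair was itself counted.

Given a further pair from this class, take the difference in the conductor-like model of toluene to be its value in the gas phase: within 0.6 kcal/mol of that value eight times out of ten; of the 136 ranked pairs the ranking survives in 130; one reaction energy alone shifts by 2.3 kcal/mol in the median, at least double the 0.3 kcal/mol of a difference; what is measured is the change of medium, not the error of the continuum model.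

In this pair the difference changes by 1.4 kcal/mol, outside the rule's 0.6 kcal/mol; the ranking is the same both times: the chloro member lies lower in the gas phase and in the conductor-like model of toluene.

How often such an estimate holds was counted on some computed cases of the class; for further cases it may hold less often.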